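`CC(C)C[C@@:5]1(C)[CH:3]=[CH:7][CH2:9][S:1]1(=O)=O>>CC(C)C/[C:5](C)=[CH:3]/[CH:7]=[CH2:9].O=[S:1]=O`

`CCC(=O)[C@:5]1(C)[CH:3]=[CH:7][CH2:9][S:1]1(=O)=O>>CCC(=O)/[C:5](C)=[CH:3]/[CH:7]=[CH2:9].O=[S:1]=O`

The two reactions shown share their class: either one, taken from left to right as drawn, is a cheletropic loss of sulfur dioxide from a 3-sulfolene to a diene.

Common to both reactions is the set of bonds that change. Each left-hand side is one molecule, a five-membered ring of four carbons and one sulfur, and the sulfur carries two oxygens. Each right-hand side is two molecules: sulfur dioxide and an open-chain diene. Around the ring of either member the atoms run S1, C5, C3, C7, C9 and back to S1, with a double bond between C3 and C7. C5 bears a methyl group and the group that varies. In both members C5-S1 and C9-S1 break, and S1 stands on the right-hand side in sulfur dioxide. C5-C3 rises to a double bond, C7-C9 rises to a double bond, and C3-C7 drops to a single bond.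

The one group changed is the substituent on C5: the isobutyl member has an isobutyl group there, the propanoyl member a propanoyl group. On the left-hand side it sits on C5, an atom whose bonds change, and that atom is bonded to S1. On the right-hand side it sits on the same atom, now a carbon of the C5-C3 double bond. In the isobutyl member the atom of the group bonded to C5 is a methylene carbon; in the propanoyl member it is the carbonyl carbon.

Which member has the lower, that is the more negative, reaction energy is said only for differences above 1.0 kcal/mol; the structures of reactants and products were optimised once, at B3LYP-D3(BJ)/def2-SVP, and their harmonic frequencies come from that level too; right-hand side less left-hand side, taken between the separate, relaxed molecules of the two sides: that is either member's reaction energy; only the kind of energy changes; level and medium stay B3LYP-D3(BJ)/def2-SVP and the gas phase; in the zero-point-corrected energy each molecule's electronic energy is raised by the zero-point energy of its harmonic vibrations.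

In electronic energy the reaction energy of the isobutyl member is 9.6 kcal/mol and that of the propanoyl member 5.5 kcal/mol; the two differ by 4.1 kcal/mol, with the propanoyl member the lower.

The reaction energies in the zero-point-corrected energy are 5.6 kcal/mol (the isobutyl member) and 2.4 kcal/mol (the propanoyl member); the difference comes to 3.2 kcal/mol, and the lower value belongs to the propanoyl member.

Run the propanoyl member's reaction forwards and the isobutyl member's backwards, on paper: the energy of that exchange is the propanoyl member's reaction energy less the isobutyl member's.

On going from electronic energy to the zero-point-corrected energy the reaction energy of the isobutyl member shifts by -4.0 kcal/mol, the one of the propanoyl member by -3.1 kcal/mol; the difference between the two changes by 0.9 kcal/mol, from -4.1 kcal/mol to -3.2 kcal/mol.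

For 365 pairs from 285 reactions of the class, by size, reaction energies shift by 3.4 kcal/mol in the median and differences change by 0.1 kcal/mol; eight in ten differences change by no more than 0.3 kcal/mol; 269 pairs can be ranked in electronic energy, and in the zero-point-corrected energy the ranking is unchanged in 264, reversed in none and lost, as too close, in 5; this pair is part of that count.

Looking ahead to the next pair of this class, the difference in electronic energy serves as the estimate in the zero-point-corrected energy, to within 0.3 kcal/mol eight times out of ten; the ranking is kept in 264 of 269 ranked pairs; for a single reaction energy the median shift is 3.4 kcal/mol, two times the difference's 0.1 kcal/mol or more; the 0.3 kcal/mol reflects how the differences scatter, not how accurate the harmonic treatment is.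

For this pair the rule is off by 0.9 kcal/mol, a miss outside the 0.3 kcal/mol that covers eight pairs in ten; in electronic energy as in the zero-point-corrected energy, the lower reaction energy belongs to the propanoyl member.

How often such an estimate holds was counted on some computed cases of the class; for further cases it may hold less often.

With the geometries unchanged, a better level, ωB97M-V/def2-TZVP, gives electronic reaction energies of +15.9 kcal/mol for the isobutyl member and +13.8 kcal/mol for the propanoyl member.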